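The starting ether is `C/[CH:1]=[CH:4]/[CH2:11][O:10][c:7]1[cH:6][cH:3][c:13]([N+](=O)[O-])[cH:8][cH:5]1`. O10 links the ring carbon C7 to the methylene carbon C11, and C11 is joined to the alkene C4-C1, whose outer end C1 bears a methyl group. C6 is the ring carbon next to C7 and carries a hydrogen. The nitro group stands on C13, across the ring from C7.

Which bonds must change? On both paths C6-C1 forms and O10-C11 breaks. In the drawn product C7-O10 rises to a double bond, C11-C4 rises to a double bond, and C4-C1 drops to a single bond. C1 and C6 each become a stereocentre. The two paths share these bonds and go by the names chair and boat, after the shape of the ring of six atoms at the transition state. The chair path ends in `[CH2:11]=[CH:4][C@H:1](C)[C@H:6]1[CH:3]=[C:13]([N+](=O)[O-])[CH:8]=[CH:5][C:7]1=[O:10]`, the boat path in `[CH2:11]=[CH:4][C@@H:1](C)[C@H:6]1[CH:3]=[C:13]([N+](=O)[O-])C=C[C:7]1=[O:10]`; the two products differ in the configuration at C1.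

What would one expect from the structures alone? The forecaster reasoned that the two partial bonds would stand staggered in the chair and eclipsed in the boat. It reasoned that eclipsing would add torsional energy to the boat. The forecaster thought that the methyl group on C1 would add a mild penalty in the boat as well. The nitro group was expected to help both shapes alike. The forecaster argued that the flat, rigid ring would leave the chair imperfectly staggered, and that this would compress the gap. The forecaster expected that the chair path would have the lower barrier.

For the energies, what follows is electronic energy at ωB97M-V/def2-TZVP on geometries from B3LYP-D3(BJ)/def2-SVP in the gas phase wherever nothing else is named, with each barrier counted from the reactant at its lowest located minimum. On the question of which shape: the blind forecast that the chair path would have the lower barrier holds: the barrier in electronic energy above the reactant at its lowest located minimum at ωB97M-V/def2-TZVP//B3LYP-D3(BJ)/def2-SVP in the gas phase on the chair path, 40.7 kcal/mol, is lower than that on the boat path, 43.3 kcal/mol. As to the size of the difference, the blind forecast of 4.0 kcal/mol for the gap by which the chair path would lie below the other, both barriers taken in electronic energy above the reactant at its lowest located minimum at ωB97M-V/def2-TZVP//B3LYP-D3(BJ)/def2-SVP in the gas phase, came out 1.4 kcal/mol too large, which counts as a hit.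

How do the paths stand from the common zero? In the calculation the barrier in electronic energy above the reactant at its lowest located minimum at ωB97M-V/def2-TZVP//B3LYP-D3(BJ)/def2-SVP in the gas phase of the chair path lies 2.6 kcal/mol below that of the boat path, and the chair path is favoured over the boat path, of the paths computed. For the two product sides, the reaction energy in electronic energy between the separate, relaxed molecules of the two sides at ωB97M-V/def2-TZVP//B3LYP-D3(BJ)/def2-SVP in the gas phase on the boat path, 13.7 kcal/mol, and that on the chair path, 14.1 kcal/mol, are about the same.

How far have the two bonds come at each saddle point? Here the bond orders are of Wiberg's kind, in the IAO basis, at B3LYP-D3(BJ)/def2-SVP. The optimised chair structure shows 2.24 Å for C6-C1 and 2.26 Å for O10-C11 at the chair transition state. There C6-C1 has covered 39% of the way to its product bond order, while O10-C11 has covered 78% of the way to its product bond order. The boat structure has 2.28 Å for C6-C1 and 2.39 Å for O10-C11 at the boat transition state, and at the boat transition state, O10-C11 is further along than C6-C1.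

What separates the two shapes, bond by bond? For the new bond, the share of its change in bond order that C6-C1 has made at the boat transition state, 36%, and that at the chair transition state, 39%, are about the same. For the bond to oxygen, the share of its change in bond order that O10-C11 has made at the chair transition state, 78%, is smaller than that at the boat transition state, 84%. On position along the path, the chair transition state is central and the boat transition state is late.

And the O10-C11 distance at the transition state?

In this pair the lower barrier in electronic energy above the reactant at its lowest located minimum at ωB97M-V/def2-TZVP//B3LYP-D3(BJ)/def2-SVP in the gas phase goes with the shorter O10-C11 distance at the transition state.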